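`[F:5][C:7][F:2].CC(C)(OC(F)(F)F)[C:9]#[CH:4]`

Two fluorine atoms, F5 and F2, sit on C7, the carbene carbon of `[F:5][C:7][F:2]`, and C7 bears no other atom. In the alkyne `CC(C)(OC(F)(F)F)[C:9]#[CH:4]` the triple bond joins C9 and C4. C4 is the terminal carbon and bears one hydrogen. C9 bears a carbon that holds two methyl groups and an oxygen, and that oxygen links on to a trifluoromethyl group. The reaction as drawn is `[F:5][C:7][F:2].CC(C)(OC(F)(F)F)[C:9]#[CH:4]>>CC(C)(OC(F)(F)F)[C:9]1=[CH:4][C@@:7]1([F:5])[F:2]`. The step drawn here, read from left to right, is an addition of a singlet carbene to an alkyne (a cyclopropene forms). Two bonds form, C7-C4 and C7-C9, and both end at C7, the one atom that the carbene brings to the new ring. The product `CC(C)(OC(F)(F)F)[C:9]1=[CH:4][C@@:7]1([F:5])[F:2]` has a three-membered ring of C7, C4 and C9. C4-C9, a triple bond in the alkyne, is a double bond in that ring. C7 has two bonded neighbours in the carbene and four in the product, two of them fluorine and two carbon. The oxygen stands one carbon away from C9 and two away from C4. Every barrier is taken from the separated molecules; nothing was optimised in a solvent model: the gas-phase geometries are kept, and the energy in such a model is computed on them as they are; every barrier here is an electronic energy at B3LYP-D3(BJ)/def2-SVP. This step has a barrier of 5.1 kcal/mol in the gas phase and one of 6.0 kcal/mol in a conductor-like polarizable continuum model of toluene, a shift of +0.9 kcal/mol with the change of medium. With 101 steps of this class counted, this change of medium moves the barrier by +0.7 kcal/mol in the median; +0.5 kcal/mol to +1.0 kcal/mol covers eight of ten steps; this step belongs to those counted and lies within that span. Turning to a further step of this class, the barrier in the gas phase plus 0.7 kcal/mol serves as the estimate of the one in the conductor-like model of toluene; the margin on that is 0.3 kcal/mol (so far does the span reach from its median); the margin is as wide as the shift scatters in the class and says nothing of a model's accuracy. For the step at hand, 5.1 kcal/mol plus 0.7 kcal/mol gives 5.8 kcal/mol; in the conductor-like model of toluene the calculation finds 6.0 kcal/mol, and that leaves 0.2 kcal/mol, inside the margin; had nothing been added, 0.9 kcal/mol would lie between the two.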